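The ring of atoms in which the bonds change can be read off the reaction as drawn: `[CH2:4]=[N+:6]=[N-:7].CC(C)/[CH:1]=[CH:2]/C>>CC(C)[C@H:1]1[N:7]=[N:6][CH2:4][C@@H:2]1C`. At the saddle point the reacting atoms form a ring of five: C4, N6, N7, C1 and C2.

Which atoms come from which molecule? Three come from the diazo compound on the left: the methylene carbon C4, the central nitrogen N6 with its formal positive charge, and the terminal nitrogen N7 with its formal negative charge. The other two, C1 and C2, are the carbons of the double bond in the alkene.

What do those two alkene carbons carry? C1 bears one hydrogen and an isopropyl group, and C2 bears one hydrogen and a methyl group. The two groups are drawn trans across the double bond.

Which end of the diazo compound meets which alkene carbon? The labels settle this: C4 joins C2, the carbon with the methyl group, and N7 joins C1, the carbon with the isopropyl group. So C4-C2 forms and N7-C1 forms, and two bonds form in this one step.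

What becomes of the double bonds already present? C4-N6 drops to a single bond, and C2-C1 drops to a single bond. N6-N7 is drawn as a double bond on both sides of the arrow, and the formal charges on N6 and N7 are gone in the product as drawn.

What does the product look like? It is a five-membered ring that reads C1, N7, N6, C4, C2 and back to C1. C4 is a methylene group between N6 and C2, while C1 and C2 are stereocentres that keep their groups and one hydrogen each. Every atom of both molecules on the left stands in this ring or on its groups.

How high is the barrier of this step?

No structure was relaxed in a solvent: each number there rests on single points at the gas-phase geometries and is set against the gas phase; energies are electronic, at B3LYP-D3(BJ)/def2-SVP, the barrier counted from the complex of the two partners; 0.5 kcal/mol or less counts as about the same. The calculation finds a barrier of 20.2 kcal/mol in the gas phase.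

In the conductor-like model acetonitrile raises the barrier by 0.1 kcal/mol and toluene raises it by 0.2 kcal/mol: both count as about the same as in the gas phase.

In SMD acetonitrile lowers the barrier by 0.2 kcal/mol and toluene leaves it unchanged to the tenth of a kcal/mol: both count as about the same as in the gas phase.

The conductor-like model and SMD lie within 0.5 kcal/mol of each other in the barrier, for each solvent.

The charges are IAO charges. The labelled atoms are C4, N6 and N7 of the diazo compound and C1 and C2 of the alkene as drawn; at them C4-C2 and N7-C1 form, C4-N6 and C2-C1 drop to single bonds, and N6-N7 is drawn double on both sides of the arrow. The labelled atoms bear 0.26 e less charge, whatever its sign, at the transition state than at the reactant end of the path. Of every 100 steps computed alike whose labelled atoms bear over 0.10 e less charge, signs aside, at the transition state, acetonitrile in the conductor-like model lowers the barrier in 31, leaves it about the same in 37 and raises it in 32: this step is one of the 37 with about the same barrier; in SMD acetonitrile leaves this step's barrier about the same.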